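On seeing these two structures, the forecaster thought that neither molecule would be activated for this reaction. The step drawn here, read from left to right, is a 1,3-dipolar cycloaddition of an azide to an alkyne. Partner A is `N#CC[N:5]=[N+:3]=[N-:4]`, which bears N3, N4 and N5, and partner B is `C[C:8]#[C:6]COC`, which bears C6 and C8.

Read the drawing with me before we go on. What sits where? A cyanomethyl group stands on N5, a methoxymethyl group on C6 and a methyl group on C8. And what must happen? Two new bonds form, N5-C8 and N4-C6, and they close a five-membered ring in the product.

So what barrier would the forecaster put on this? The forecaster reasoned that the groups on the alkyne would give the triple bond little push or pull. It thought that the cyano group would act on the azide only weakly through the methylene. The forecaster concluded that such a step would be slow, with a barrier to match.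

How would the two new bonds compare at the transition state? The forecaster mistook N4 for the more nucleophilic end, which in an azide is the substituted nitrogen, N5. It also reasoned that the oxygen would make C6 slightly more electrophilic, which is probably mistaken, as such a pull usually makes the far carbon, C8, the more electrophilic one. On the forecaster's premises, N4-C6 should be the shorter of the two distances, and N5-C8 should be the longer. And where on the path would that point lie? The forecaster judged both distances to be far from final bond lengths, and it expected the alkyne to be only partly bent. The forecaster concluded that the transition state would sit at the centre of the path.

Now let us turn to the calculation, and to the energies: what follows is electronic energy at ωB97M-V/def2-TZVP on geometries from B3LYP-D3(BJ)/def2-SVP in the gas phase wherever nothing else is named, with each barrier counted from the complex of the two partners. How high is the climb? With the saddle point and the minima on both sides kept as optimised at B3LYP-D3(BJ)/def2-SVP, the barrier in electronic energy above the complex of the two partners in the gas phase comes to 18.2 kcal/mol at B3LYP-D3(BJ)/def2-SVP, 18.1 kcal/mol at B3LYP/6-31G(d), 23.4 kcal/mol at M06-2X/6-311+G(d,p), 21.9 kcal/mol at M06-2X/6-31G(d) and 22.5 kcal/mol at ωB97M-V/def2-TZVP. The blind forecast of 25.0 kcal/mol for the barrier in electronic energy above the complex of the two partners at ωB97M-V/def2-TZVP//B3LYP-D3(BJ)/def2-SVP in the gas phase was 2.5 kcal/mol too high.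

Next, look at the frontier orbitals of the two molecules. Which pair stands closer? The gap from the HOMO of partner B to the LUMO of partner A at B3LYP-D3(BJ)/def2-SVP, 5.4 eV, is smaller than the gap from the HOMO of partner A to the LUMO of partner B at B3LYP-D3(BJ)/def2-SVP, 8.7 eV. And the path from end to end? The path runs in one stage, and it comes with a reaction energy of -71.3 kcal/mol in electronic energy between the minima at the two ends of the path at ωB97M-V/def2-TZVP//B3LYP-D3(BJ)/def2-SVP in the gas phase.

Now you can look at the saddle point itself, starting with the bond at the substituted nitrogen. The optimised structure has N5-C8 measuring 2.28 Å at the transition state. The forecast of 2.28 Å for N5-C8 was exactly right, which counts as a hit. Turn to the other new bond, and you find N4-C6 measuring 2.14 Å. The forecast of 2.18 Å for N4-C6 was 0.04 Å too long, which counts as a hit. For scale, the finished ring has N5-C8 measuring 1.37 Å at the product end of the path and N4-C6 measuring 1.37 Å.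

Now the bonding: charges are IAO charges and bond orders are Wiberg bond orders in the IAO basis, at B3LYP-D3(BJ)/def2-SVP. The two new bonds show an N5-C8 bond order of 0.23 at the transition state and an N4-C6 bond order of 0.30. The old framework keeps an N5-N3 bond order of 1.43, an N3-N4 bond order of 2.12 and a C8-C6 bond order of 2.47. How far has each new bond come? N5-C8 stands at 19% of its change in bond order, and N4-C6 stands at 23% of its change in bond order. On average the two forming bonds stand at 21% of their change in bond order.

And the look of the transition state as a whole? The blind forecast that the transition state would be central does not hold: this is an early transition state.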